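The bonds to be made in `COC(=O)[C:5]#[N+:7][N-:6]C.c1ccc(C[C:3]#[CH:9])nc1>>COC(=O)[c:5]1[n:7][n:6](C)[cH:9][c:3]1Cc1ccccn1` are C5-C3 and N6-C9. As drawn, from left to right, this step is a 1,3-dipolar cycloaddition of a nitrile imine to an alkyne. The nitrile imine offers C5, N7 and N6 as a chain of three atoms, and its two ends are the atoms that take up new bonds. C5 is joined to N7 by a triple bond and carries a methyl ester group. N7 bears the formal positive charge, and N6 bears the formal negative charge and a methyl group. The alkyne is terminal. C9 carries a hydrogen, while C3 carries a methylene group that links it to the ring carbon next to the nitrogen of a pyridine. The orientation of the two partners is fixed by the drawing: C5, the carbon with the ester group, bonds to C3, the substituted alkyne carbon, and N6, the nitrogen with the methyl group, bonds to C9, the alkyne carbon with the hydrogen. No atom pair comes apart in this drawing. The triple bonds C5-N7 and C3-C9 each end up as bonds of a new ring. That ring is a neutral pyrazole of five atoms, with C5, N7, N6, C9 and C3 in sequence, and the formal charges of the nitrile imine are gone from it. The geometries come from B3LYP-D3(BJ)/def2-SVP; the barriers, electronic energies in the gas phase, count from the separated molecules. From B3LYP/def2-SVP to B3LYP-D3(BJ)/def2-SVP this step's barrier goes from 14.0 kcal/mol to 4.2 kcal/mol: by -9.8 kcal/mol. That move has a median of -6.0 kcal/mol in its class (112 steps computed alike) and runs from -7.6 kcal/mol to -4.8 kcal/mol in eight of ten: this step lies under the lower end of that span. What carries over to a next step computed alike is the barrier at B3LYP/def2-SVP plus the class's median, with an allowance of 1.6 kcal/mol, as an estimate of the barrier at B3LYP-D3(BJ)/def2-SVP: it held in eight of ten or more of these steps. 9.8 kcal/mol is this step's miss with nothing added, 3.8 kcal/mol its miss with the median added (14.0 kcal/mol gives 8.0 kcal/mol, against 4.2 kcal/mol at B3LYP-D3(BJ)/def2-SVP); the second is outside the allowance. None of the 112 steps counted is this step.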